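What has to happen to the bonds when this ring gives up carbon monoxide?

The bonds to be broken and made can be read from the labelled drawing: `N#C[C:8]1=[C:7](c2ccc(Cl)cc2)[O:5][C:4](=[O:10])[C:3]1=[O:2]>>N#C[C:8]([C:7](c1ccc(Cl)cc1)=[O:5])=[C:3]=[O:2].[C-:4]#[O+:10]`. As drawn, from left to right, this step is a loss of carbon monoxide from a furan-2,3-dione to an alpha-oxoketene.

Start with the reactant. It is a five-membered ring of one oxygen and four carbons: going round it you meet O5, C4, C3, C8 and C7, and C7 is joined back to O5. C4 and C3 are neighbouring carbonyl carbons, carrying O10 and O2 respectively. C8 and C7 share the carbon-carbon double bond of the ring. C8 bears the cyano group, and C7 bears the para-chlorophenyl group.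

Two bonds break, O5-C4 and C4-C3, and no bond forms between atoms that are apart in the reactant. C4 leaves with O10 as carbon monoxide, drawn with a formal minus charge on carbon and a formal plus charge on oxygen, and C4-O10 rises to a triple bond. What stays behind is an open chain. On its oxygen end, O5-C7 rises to a double bond, and C7, bonded to the para-chlorophenyl group and to C8, is the ketone carbon. C8-C7 drops to a single bond. C3-C8 rises to a double bond. C3 has two neighbours left, C8 and O2, and is the central carbon of the ketene.

The zero of every barrier is the reactant at its lowest located minimum; the structures are the gas-phase ones throughout, and a solvent model is laid on them in single-point calculations; the barriers told here are electronic energies, all at B3LYP-D3(BJ)/def2-SVP. For this step the calculation gives a barrier of 32.7 kcal/mol in the gas phase and of 34.2 kcal/mol in a conductor-like polarizable continuum model of toluene, a shift of +1.5 kcal/mol with the change of medium. Taking the 368 counted steps of the class together, the shifts centre on a median of +1.7 kcal/mol, with eight of ten inside +0.9 kcal/mol to +2.0 kcal/mol; this step belongs to those counted and lies within that span. As for a further step of this class, the estimate of the barrier in the conductor-like model of toluene is the value in the gas phase plus 1.7 kcal/mol; that estimate has a margin of 0.8 kcal/mol, the span's greatest distance from the median; the margin is as wide as the shift scatters in the class and says nothing of a model's accuracy. Worked through for this step, 32.7 kcal/mol plus 1.7 kcal/mol equals 34.4 kcal/mol; the calculation in the conductor-like model of toluene gives 34.2 kcal/mol; the gap, 0.2 kcal/mol, lies inside the margin; had nothing been added, 1.5 kcal/mol would lie between the two.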